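`C[SiH:3](C)[O:6]/[CH:1]=[CH:7]\[CH:8]=[N:9]\C1CC1>>C[SiH:3](C)[N:9](C1CC1)/[CH:8]=[CH:7]\[CH:1]=[O:6]`

`CC/[N:9]=[CH:8]/[CH:7]=[CH:1]\[O:6][SiH:3](C)C>>CC[N:9](/[CH:8]=[CH:7]\[CH:1]=[O:6])[SiH:3](C)C`

As drawn, from left to right, either reaction is a 1,5-shift of a silyl group from oxygen to nitrogen.

The cyclopropyl member and the ethyl member share the same reacting chain, which runs from O6 through C1, C7 and C8 to N9. In each reactant, O6 carries the silicon atom Si3, and Si3 bears two methyl groups and one hydrogen. C1 is double bonded to C7, C7 is single bonded to C8, and C8 is double bonded to N9. Both reactions form the N9-Si3 bond and break the O6-Si3 bond. As drawn, C7-C1 drops to a single bond, C8-C7 rises to a double bond, N9-C8 drops to a single bond, and C1-O6 rises to a double bond. The one group that is changed stands on N9, an atom that gains a bond. The cyclopropyl member has a ring of three carbon atoms in that position, attached through one ring carbon. The ethyl member has an open chain of two carbon atoms there, attached through its methylene end. The products are aldehydes at C1, and N9 in each has three single bonds: to Si3, to C8 and to the group that is changed.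

The zero of both barriers is the reactant at its lowest located minimum; the energies in both media rest on the geometries optimised in the gas phase; no lower barrier is named where the two lie within 1.0 kcal/mol; all barriers here are electronic energies from one level, B3LYP-D3(BJ)/def2-SVP.

For the cyclopropyl member the barrier in the gas phase is 6.0 kcal/mol, for the ethyl member it is 3.5 kcal/mol: the ethyl member has the lower barrier, by 2.5 kcal/mol.

In a conductor-like polarizable continuum model of toluene one finds a barrier of 6.7 kcal/mol for the cyclopropyl member and of 2.7 kcal/mol for the ethyl member: the ethyl member has the lower barrier, by 4.0 kcal/mol.

Between the gas phase and the conductor-like model of toluene the two barriers move by +0.7 kcal/mol (the cyclopropyl member) and -0.8 kcal/mol (the ethyl member); taken as the ethyl member's barrier less the cyclopropyl member's, the gap is -2.5 kcal/mol in the gas phase and -4.0 kcal/mol in the conductor-like model of toluene, a move of 1.5 kcal/mol.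

Over 64 counted pairs, made of 57 reactions of this class, barriers move by 0.6 kcal/mol in the median, gaps by 0.8 kcal/mol, each taken without its sign; in eight of ten pairs the gap moves by 1.3 kcal/mol at most; of the 38 pairs whose gap is called in the gas phase, the order in the conductor-like model of toluene is the same in 32, the reverse in none and too close to call in 6; this pair is among those counted.

Turning to a further pair of the class, the estimate of the gap in the conductor-like model of toluene is the gap in the gas phase, to within 1.3 kcal/mol in eight cases of ten; the barriers themselves move no further in this class: 0.6 kcal/mol in the median against 0.8 kcal/mol; these numbers leave aside how near the continuum model comes to the truth.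

For this pair the gap's move is 1.5 kcal/mol: beyond the 1.3 kcal/mol that covers eight cases of ten; the ethyl member has the lower barrier in the gas phase and in the conductor-like model of toluene alike: the order holds.

How often such an estimate holds was counted on some computed cases of the class; for further cases it may hold less often.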